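Seeing `COC(=O)[C:1]1=[CH:2][CH:9]=[CH:5][CH2:3][S:8](=O)(=O)[CH2:4]1>>COC(=O)[C:1](/[CH:2]=[CH:9]\[CH:5]=[CH2:3])=[CH2:4].O=[S:8]=O`, the forecaster thought of a seven-membered ring that would give up its sulfur with both oxygens attached.

The step drawn here, read from left to right, is a cheletropic loss of sulfur dioxide from a 2,7-dihydrothiepine 1,1-dioxide to a hexa-1,3,5-triene whose middle double bond is cis along the chain.

Reading the drawing atom by atom, the ring runs from C1 through C2, C9, C5, C3, S8 and C4 back to C1. It holds two double bonds, C1-C2 and C5-C9, and the ester group stands on C1. Sulfur is held by two methylene carbons, C3 and C4, and C4 is joined directly to C1. C3-S8 and C4-S8 break. C3-C5, C9-C2 and C1-C4 rise to double bonds, and C5-C9 and C2-C1 drop to single bonds. The two methylene carbons become the outer ends of the triene, and the sulfur leaves with its two oxygens as a small free molecule.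

The forecaster reasoned from the ester group on C1. It reasoned that a p orbital growing on C4 would conjugate with the ester carbonyl as C4-S8 stretched. So C4-S8 was expected to lengthen further than C3-S8 at the transition state. The forecaster argued that the oxygens on sulfur would make the departing fragment a good leaving group. It reasoned that the release of a small gas molecule would also help keep the barrier down. The forecaster thought that the triene shape would be only partly built when the carbon-sulfur bonds had stretched. From this the forecaster concluded that the transition state would sit midway and count as central.

Now the calculated structures, beginning with the sulfur bonds in the starting ring. The optimised ring has a C3-S8 distance of 1.85 Å at the reactant end of the path and a C4-S8 distance of 1.84 Å. From this ring the path runs in one stage, over a saddle point with a single imaginary frequency of 259i cm-1.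

Take C3, the methylene carbon joined to C5: the saddle point has a C3-S8 distance of 2.55 Å at the transition state. The forecast of 2.35 Å for C3-S8 is 0.20 Å shorter than the calculated value. At C4, the carbon joined to C1, the saddle point has a C4-S8 distance of 2.22 Å. The forecast of 2.55 Å for C4-S8 is 0.33 Å longer than the calculated value.

Distances are one way to follow the bonds, and the electrons are another. For the bonding, the charges are IAO charges and the bond orders are of Wiberg's kind, in the IAO basis, at B3LYP-D3(BJ)/def2-SVP. The two sulfur bonds stand at a bond order of 0.18 for C3-S8 at the transition state and a bond order of 0.35 for C4-S8. In the motion that carries the molecule over the top, of the stretching of the two breaking bonds in the imaginary mode, C4-S8 makes up 65%. The chain bonds that end up double stand at a bond order of 1.61 for C3-C5 at the transition state, a bond order of 1.55 for C9-C2 and a bond order of 1.41 for C1-C4. The two that end up single stand at a bond order of 1.28 for C5-C9 and a bond order of 1.29 for C2-C1.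

The atom leaving the ring carries 1.91 e on S8 at the reactant end of the path and then 1.48 e on S8 at the transition state. One of the carbons letting go of it has -0.45 e on C3 at the reactant end of the path and then -0.30 e on C3 at the transition state. The other has -0.45 e on C4 at the reactant end of the path and then -0.33 e on C4 at the transition state.

How far along the path is the saddle point? C3-S8 stands at 75% of its change in bond order, and C4-S8 stands at 53% of its change in bond order. On average the two breaking bonds stand at 64% of their change in bond order, with a synchronicity of 0.83 at the transition state. The blind forecast that the transition state would be central does not hold: the saddle point is late.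

That leaves the energy of the step. What follows is free energy (harmonic, 1 M) at ωB97M-V/def2-TZVP on geometries from B3LYP-D3(BJ)/def2-SVP in the gas phase wherever nothing else is named, with each barrier counted from the minimum at the reactant end of the path. The whole step has a reaction energy in free energy (harmonic, 1 M) between the minima at the two ends of the path at ωB97M-V/def2-TZVP//B3LYP-D3(BJ)/def2-SVP in the gas phase that comes to 14.3 kcal/mol.

The surrounding medium comes in as well. Going from the gas phase to the SMD (solvation model based on density) continuum model of toluene at B3LYP-D3(BJ)/def2-SVP, in electronic energy, moves the barrier, counted from the reactant at its lowest located minimum, by 0.9 kcal/mol, which counts as about the same. Going from the gas phase to the SMD (solvation model based on density) continuum model of acetonitrile at B3LYP-D3(BJ)/def2-SVP, in electronic energy, raises the barrier, counted from the reactant at its lowest located minimum, by 1.8 kcal/mol.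

Now the height of the climb itself, method by method. With the saddle point and the minima on both sides kept as optimised at B3LYP-D3(BJ)/def2-SVP, the barrier in free energy (harmonic, 1 M) above the minimum at the reactant end of the path in the gas phase comes to 17.0 kcal/mol at B3LYP-D3(BJ)/def2-SVP, 22.2 kcal/mol at B3LYP-D3(BJ)/def2-TZVP, 29.1 kcal/mol at M06-2X/6-31G(d), 32.8 kcal/mol at ωB97X-D/def2-TZVP and 33.7 kcal/mol at ωB97M-V/def2-TZVP. The blind forecast of 27.0 kcal/mol for the barrier in free energy (harmonic, 1 M) above the minimum at the reactant end of the path at ωB97M-V/def2-TZVP//B3LYP-D3(BJ)/def2-SVP in the gas phase lies 6.7 kcal/mol under the calculated value.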